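The forecaster had the two drawn structures, the bonds that change, and the method by which the answer was to be obtained. It had no energy, no length and no bond order from any calculation.

What do the structures show? The reactant `[H]/N=C1/C[C@@:3]2(C)[CH-:6][N@@H+:4]12` holds a ring of three atoms, N4, C3 and C6, fused to a second ring. N4 carries a formal positive charge and a hydrogen, C6 carries a formal negative charge, and C3 carries a methyl group. In the product `[H]/N=C1/C[C:3](C)=[CH:6][NH:4]1` the small ring is gone. N4-C3 breaks, C3-C6 rises to a double bond, and N4 and C6 remain joined in a ring of five atoms with no formal charges left. The whole step plays out among the three atoms of the small ring.

How did the forecaster go from there to a barrier? The forecaster pictured the lone pair on C6 pushing into the neighbouring bond to N4, so that this bond would give way while the new double bond appears. The forecaster reasoned that a carbanion next to a positively charged nitrogen has every reason to collapse. It reasoned that both charges would be cancelled and that opening the small ring would release further energy. The forecaster argued that the methyl group on C3 and the link through N4 to the imine carbon should stabilise the new double bond. From all this it expected a small barrier.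

What did this mean for the transition state? The forecaster inferred that a step releasing so much energy should reach its transition state early. The breaking bond was expected to be stretched only somewhat beyond its starting length at that point.

Now the geometry. The calculation puts N4-C3 at 1.51 Å at the reactant end of the path and N4-C3 at 1.77 Å at the transition state. On this length, the forecast of 1.92 Å for N4-C3 was 0.15 Å too long, which counts as a hit. The saddle point carries a single imaginary frequency of 581i cm-1.

How far have the bonds come at that point? A word on the measures used: bond orders are Wiberg bond orders in the IAO basis and charges are IAO charges, at B3LYP-D3(BJ)/def2-SVP. The calculation gives a bond order of 0.53 for N4-C3 at the transition state, along with a bond order of 1.21 for C3-C6 and a bond order of 0.75 for N4-C6. For the breaking bond, N4-C3 stands at 40% of its change in bond order. As for the course of the changes, along the path the bonds change in one stage. On the place of the saddle point along the path: the blind forecast that the transition state would be early does not hold: the transition state is central.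

What remains is the energy. The convention is this: barriers are counted from the minimum at the reactant end of the path; unless something else is named they are given in electronic energy, in the gas phase, at ωB97M-V/def2-TZVP//B3LYP-D3(BJ)/def2-SVP. For the step as a whole the calculation finds a reaction energy in electronic energy between the minima at the two ends of the path at ωB97M-V/def2-TZVP//B3LYP-D3(BJ)/def2-SVP in the gas phase that comes to -89.5 kcal/mol. For the climb to the saddle point it finds a 7.0 kcal/mol barrier in electronic energy above the minimum at the reactant end of the path at ωB97M-V/def2-TZVP//B3LYP-D3(BJ)/def2-SVP in the gas phase. On the height of that climb, the blind forecast of 5.0 kcal/mol for the barrier in electronic energy above the minimum at the reactant end of the path at ωB97M-V/def2-TZVP//B3LYP-D3(BJ)/def2-SVP in the gas phase was 2.0 kcal/mol too low, which counts as a hit.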